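Which groups sit on the reacting atoms? In `O=[C:2]=[CH2:8].ClC=[C:5]=[O:1]>>O=[C:2]1[CH2:8]/[C:5](=C/Cl)[O:1]1`, C8 is a methylene end bound to C2, and C2 carries a terminal oxygen. On the other molecule C5 carries O1, and next to C5 stands a carbon that bears a chlorine and a hydrogen.

What must change? Two bonds form, C8-C5 and C2-O1. C8-C2 drops to a single bond, and C5-O1 drops to a single bond. The product holds a four-membered ring, with the chlorine-bearing carbon outside it. As drawn, from left to right, this step is a [2+2] cycloaddition of two ketenes to a 4-alkylidene beta-lactone (the diketene type).

What would one expect from these structures alone? The forecaster reasoned that C8 would be the nucleophilic end and attack the electrophilic C5. It reasoned that the chlorine would withdraw electrons and make C5 a somewhat better electrophile. The forecaster expected the barrier to sit slightly below that of the parent pair. The forecaster judged the trade of two cumulated double bonds for the ring to be downhill. It also reasoned that the chlorine would destabilize the starting ketene and add extra driving force.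

How high is the saddle point? Unless something else is named, an energy here is an electronic energy at ωB97M-V/def2-TZVP on geometries from B3LYP-D3(BJ)/def2-SVP in the gas phase, and a barrier is counted from the separated molecules. The calculation sets the step at a barrier in electronic energy above the separated molecules at ωB97M-V/def2-TZVP//B3LYP-D3(BJ)/def2-SVP in the gas phase that comes to 15.3 kcal/mol. The blind forecast of 27.0 kcal/mol for the barrier in electronic energy above the separated molecules at ωB97M-V/def2-TZVP//B3LYP-D3(BJ)/def2-SVP in the gas phase came out 11.7 kcal/mol too high.

What do the other kinds of energy make of the same saddle point? Next in line stands a barrier in electronic energy with zero-point energy above the separated molecules at ωB97M-V/def2-TZVP//B3LYP-D3(BJ)/def2-SVP in the gas phase that comes to 17.9 kcal/mol. Behind it comes a barrier in enthalpy above the separated molecules at ωB97M-V/def2-TZVP//B3LYP-D3(BJ)/def2-SVP in the gas phase that comes to 16.7 kcal/mol. The step beyond that brings a barrier in free energy (harmonic, 1 atm) above the separated molecules at ωB97M-V/def2-TZVP//B3LYP-D3(BJ)/def2-SVP in the gas phase that comes to 29.4 kcal/mol. Its companion is a barrier in free energy (low modes after Grimme, 1 atm) above the separated molecules at ωB97M-V/def2-TZVP//B3LYP-D3(BJ)/def2-SVP in the gas phase that comes to 29.6 kcal/mol. The standard state of a free energy of dissolved molecules is a reference concentration of each species, on the molar scale, where a gas has a reference pressure. On that scale the same saddle point carries a barrier in free energy (low modes after Grimme, 1 M) above the separated molecules at ωB97M-V/def2-TZVP//B3LYP-D3(BJ)/def2-SVP in the gas phase that comes to 27.7 kcal/mol.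

From where is the count made? So far it started at the separated molecules. The count can also start from a second point. The calculation then has a barrier in electronic energy above the complex of the two partners at ωB97M-V/def2-TZVP//B3LYP-D3(BJ)/def2-SVP in the gas phase that comes to 17.5 kcal/mol. Beside it stands a barrier in free energy (low modes after Grimme, 1 atm) above the complex of the two partners at ωB97M-V/def2-TZVP//B3LYP-D3(BJ)/def2-SVP in the gas phase that comes to 22.1 kcal/mol. Counted from the complex of the two partners the barrier in electronic energy at B3LYP-D3(BJ)/def2-SVP in the gas phase is 3.0 kcal/mol higher than counted from the separated molecules. One caution: in a basis of this size each partner borrows the other's basis functions once the two are close, which lowers the complex and the transition state by a few kcal/mol against the separated molecules (basis-set superposition).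

Where does the step lead? The two sides end on a -32.7 kcal/mol reaction energy in electronic energy between the separate, relaxed molecules of the two sides at ωB97M-V/def2-TZVP//B3LYP-D3(BJ)/def2-SVP in the gas phase. The blind forecast of -24.0 kcal/mol for the reaction energy in electronic energy between the separate, relaxed molecules of the two sides at ωB97M-V/def2-TZVP//B3LYP-D3(BJ)/def2-SVP in the gas phase came out 8.7 kcal/mol too high. The path itself closes on a -30.5 kcal/mol reaction energy in electronic energy between the minima at the two ends of the path at ωB97M-V/def2-TZVP//B3LYP-D3(BJ)/def2-SVP in the gas phase. The same two ends also stand at a -29.7 kcal/mol reaction energy in electronic energy between the minima at the two ends of the path at B3LYP-D3(BJ)/def2-SVP in the gas phase.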